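`C[CH:1]=[N+:6]=[N-:8].COC(OC)[C:4](C)=[CH2:7]`

We have two bonds to make on this board, C1-C4 and N8-C7, and the reaction as drawn is `C[CH:1]=[N+:6]=[N-:8].COC(OC)[C:4](C)=[CH2:7]>>COC(OC)[C@@:4]1(C)[C@@H:1](C)[N:6]=[N:8][CH2:7]1`. Take the left side. The diazo partner carries C1, which holds one methyl group and one hydrogen and is double-bonded to N6; N6 bears the formal plus charge, and N8, at the terminus, bears the formal minus charge. The alkene partner has C7 as a methylene end, double-bonded to C4, and C4 carries a methyl group and the carbon with the two methoxy groups. Now the right side. C1 is bound to C4, and N8 is bound to C7. C1-N6 drops to a single bond, and C4-C7 drops to a single bond. The formal charges on N6 and N8 are gone. The product `COC(OC)[C@:4]1(C)[CH2:7][N:8]=[N:6][C@@H:1]1C` is a five-membered ring with two adjacent nitrogens joined by a double bond. C4 now carries four carbons.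

The step drawn here, read from left to right, is a 1,3-dipolar cycloaddition of a diazo compound to an alkene.

Two conventions go on the board here. What follows is electronic energy at B3LYP-D3(BJ)/def2-SVP in the gas phase, with each barrier counted from the complex of the two partners, wherever nothing else is named. Bond orders are Wiberg bond orders in the IAO basis.

Our eye goes to C1 and C4, and to N8 and C7. At 2% of the stretch of the path in which the bonds change, the electronic energy at B3LYP-D3(BJ)/def2-SVP in the gas phase is 8.1 kcal/mol above the complex of the two partners, with C1-C4 at 2.75 Å (bond order 0.05), N8-C7 at 2.60 Å (0.06).

Where does the transition state lie? The transition state is reached at 43% of the stretch of the path in which the bonds change. The computed climb is a barrier of 17.3 kcal/mol in electronic energy above the complex of the two partners at B3LYP-D3(BJ)/def2-SVP in the gas phase. Next to it we write a barrier of 19.8 kcal/mol in electronic energy above the complex of the two partners at ωB97M-V/def2-TZVP//B3LYP-D3(BJ)/def2-SVP in the gas phase.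

How far have the two new bonds come at that saddle point? Early or late is judged here by the bond orders: on average the two forming bonds have come 34% of their way at the transition state (early under 40%, late over 60%), which makes it early; the place on the way, in per cent of the stretch, is a second measure. Which of C1-C4 and N8-C7 has come further there? C1-C4 and N8-C7 are about equally far along at the transition state. And at what point of the stretch does each reach the midpoint of its change? C1-C4 reaches half of its change at 53% of the stretch of the path in which the bonds change, and N8-C7 reaches half of its change at 55% of that stretch. Do C1-C4 and N8-C7 change together along the path, or one after the other? Along the path C1-C4 and N8-C7 change together. The path runs in one stage.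

Our eye goes back to the same two pairs of atoms, C1 with C4 and N8 with C7. At 98% of the stretch of the path in which the bonds change, the electronic energy at B3LYP-D3(BJ)/def2-SVP in the gas phase is 18.1 kcal/mol below the complex of the two partners, with C1-C4 at 1.70 Å (bond order 0.90), N8-C7 at 1.61 Å (0.92). From the point at 98% of that stretch the energy has 8.9 kcal/mol yet to fall to the minimum at the product end of the path. The calculation gives a reaction energy of -27.0 kcal/mol in electronic energy between the minima at the two ends of the path at B3LYP-D3(BJ)/def2-SVP in the gas phase. On the same geometries the more reliable ωB97M-V/def2-TZVP gives this step a reaction energy of -34.1 kcal/mol.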